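The bonds to make in `C[N-:7][N+:9]#[C:3]C(F)(F)F.CC[C:5]#[CH:6]>>CC[c:5]1[n:7](C)[n:9][c:3](C(F)(F)F)[cH:6]1` are C3-C6 and N7-C5, and no bond breaks outright. The rest of the work is a change of bond order among bonds already present: N9-N7, C3-N9 and C6-C5.

The nitrogen partner, `C[N-:7][N+:9]#[C:3]C(F)(F)F`, offers a chain of three atoms: N7, N9 and C3. N7 carries a methyl group and the formal minus charge. N9 carries the formal plus charge and has nothing attached besides its two neighbours in the chain. C3 carries the trifluoromethyl group. As drawn, C3-N9 is a triple bond and N9-N7 is a single bond.

The other partner, `[CH:6]#[C:5]CC`, is a terminal alkyne. C5 bears the ethyl group, C6 bears the hydrogen, and C6-C5 is the triple bond. The two ends of this alkyne differ, so the partners can meet in two orientations, and the reaction as drawn takes the one that puts N7 on C5 and C3 on C6.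

Walk round the product, `CC[c:5]1[cH:6][c:3](C(F)(F)F)[n:9][n:7]1C`, and that choice is easy to read: the ring runs C5, N7, N9, C3, C6 and back to C5. It is a five-membered ring with the two nitrogens side by side. The methyl group on N7 and the ethyl group on C5 stand on neighbouring ring atoms, while C6, still with its hydrogen, lies between C5 and the carbon that bears the trifluoromethyl group. Drawn with alternating bonds, C3-N9 and C6-C5 are the double bonds of the ring.

At the transition state the reacting atoms, C3, N9, N7, C5 and C6, form a ring of five atoms. What I want to know about this step is how high its barrier is.

No structure was relaxed in a solvent: each number there rests on single points at the gas-phase geometries and is set against the gas phase; energies are electronic, at B3LYP-D3(BJ)/def2-SVP, the barrier counted from the complex of the two partners; 0.5 kcal/mol or less counts as about the same. The step in question is the one that joins C3 to C6 and N7 to C5. The calculation finds a barrier of 9.7 kcal/mol in the gas phase. Acetonitrile raises the barrier by 1.3 kcal/mol in the conductor-like model and raises it by 1.5 kcal/mol in SMD. Toluene raises the barrier by 0.7 kcal/mol in the conductor-like model and raises it by 0.7 kcal/mol in SMD. In the conductor-like model the barrier comes out 0.6 kcal/mol higher in acetonitrile than in toluene. The methyl, ethyl and trifluoromethyl groups keep their bonds to N7, C5 and C3 throughout the step. By charge is meant the IAO charge. The labelled atoms, as drawn, are the two nitrogens N7 and N9 and the three carbons C3, C5 and C6; at them C3-C6 and N7-C5 form, and N9-N7, C3-N9 and C6-C5 are the three existing bonds that change. Signs aside, the labelled atoms bear 0.16 e less charge at the transition state than at the reactant end of the path. In every 100 steps computed alike whose labelled atoms bear over 0.10 e less charge, signs aside, at the transition state, acetonitrile in the conductor-like model lowers the barrier in 31, raises it in 33 and leaves it about the same in 36: this step belongs to the 33 with the higher barrier; in SMD acetonitrile raises this step's barrier.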